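`COC(OC)[SiH2:8][CH2:9]/[CH:2]=[CH:4]/C>>COC(OC)[SiH2:8][C@@H:4](C)[CH:2]=[CH2:9]`

`C/[CH:4]=[CH:2]/[CH2:9][SiH2:8]c1ccc([N+](=O)[O-])cc1>>C[C@H:4]([CH:2]=[CH2:9])[SiH2:8]c1ccc([N+](=O)[O-])cc1`

As drawn, from left to right, either reaction is a 1,3-silyl shift of an allylsilane.

Both reactions start from a silane in which the silicon atom, Si8, carries two hydrogens and a four-carbon chain. That chain is bonded to Si8 through the methylene carbon C9; C9 is joined to C2, C2 is double-bonded to C4, and C4 bears a methyl group. In both reactions the Si8-C4 bond forms and the Si8-C9 bond breaks, in the same step. C2-C4 drops to a single bond and C9-C2 rises to a double bond. The one group that differs between the dimethoxymethyl member and the 4-nitrophenyl member is the fourth substituent on Si8. It stands directly on the atom at which one bond forms and another breaks. In the dimethoxymethyl member this substituent is a carbon bearing one hydrogen and two methoxy groups, and that carbon is bonded to Si8. In the 4-nitrophenyl member it is a benzene ring bonded to Si8 through one ring carbon, with a nitro group on the opposite ring carbon. Each product keeps the two hydrogens and this group on Si8. The remaining bond of Si8 goes to C4, which bears the methyl group, one hydrogen and C2, and C2 and C9 form a terminal alkene.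

Two barriers that lie 1.0 kcal/mol or less apart count as too close to call; the kind of energy and the level stay the same throughout: electronic energy, at B3LYP-D3(BJ)/def2-SVP; both media use one set of geometries, optimised in the gas phase; both members' barriers are counted from the reactant at its lowest located minimum. In the gas phase the barrier is 53.4 kcal/mol for the dimethoxymethyl member and 48.8 kcal/mol for the 4-nitrophenyl member: the 4-nitrophenyl member has the lower barrier, by 4.6 kcal/mol. In a conductor-like polarizable continuum model of toluene one finds a barrier of 52.5 kcal/mol for the dimethoxymethyl member and of 48.5 kcal/mol for the 4-nitrophenyl member: the two lie 4.0 kcal/mol apart, and the 4-nitrophenyl member has the lower barrier. From the gas phase to the conductor-like model of toluene the dimethoxymethyl member's barrier moves by -0.9 kcal/mol and the 4-nitrophenyl member's by -0.3 kcal/mol; the gap, the 4-nitrophenyl member's barrier less the dimethoxymethyl member's, goes from -4.6 kcal/mol to -4.0 kcal/mol: a move of 0.6 kcal/mol. For the 257 pairs counted in this class, which 198 reactions make up, the median size of a barrier's move is 0.6 kcal/mol, that of a gap's move 0.2 kcal/mol; 0.5 kcal/mol or less is the move of eight gaps in ten; the order that is called in the gas phase, in 166 pairs, stands in the conductor-like model of toluene in 162, is turned round in none and is too close to call in 4; this pair is among those counted. Where a further pair of the class comes in, take the gap in the gas phase as the estimate of the gap in the conductor-like model of toluene, usually to within 0.5 kcal/mol; the barriers themselves move at least twice as far: 0.6 kcal/mol in the median against 0.2 kcal/mol; these numbers are on the change of medium alone, not on how true the continuum model is. With 0.6 kcal/mol, the move of this pair's gap lies beyond the allowance of 0.5 kcal/mol; the 4-nitrophenyl member has the lower barrier in the gas phase and in the conductor-like model of toluene alike: the order holds.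

How often such an estimate holds was counted on some computed cases of the class; for further cases it may hold less often.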